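`O=[CH:5][C:9]1([CH3:7])CC1`

How does this aldehyde split into two molecules, and how far is the barrier of that step corrected?

Start with the ring of four atoms at the saddle point, the ring in which the bonds change: C5, C9, C7 and H7. The reaction as drawn is `O=[CH:5][C:9]1([CH3:7])CC1>>C1C[C:9]1=[CH2:7].O=[CH2:5]`. The class of this step gathers steps that start from one molecule, drawn from two public data sets and recomputed at one level, in each of which, as here, a carbon-hydrogen bond forms, a carbon-carbon bond breaks, a carbon-hydrogen bond breaks and a carbon-carbon single bond becomes a double bond. The class takes in which changing bonds share an atom and leaves out all else in a structure; in size the members go up to 10 non-hydrogen atoms.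

Now take the reactant atom by atom. It is a cyclopropane, with three carbons in its ring. One of these ring carbons, C9, is quaternary: besides its two ring neighbours it bears a methyl group, whose carbon is C7, and a formyl group, whose carbon is C5. The other two ring carbons are methylene groups. The formyl carbon C5 has a double bond to oxygen and carries one hydrogen. The methyl carbon C7 carries three hydrogens, and H7 is one of them.

Four bonds change in this step. The C7-H7 bond breaks, and the C5-H7 bond forms. The C9-C5 bond breaks, which parts the formyl carbon from the ring carbon. The C7-C9 bond rises to a double bond. Two molecules result: formaldehyde, whose carbon C5 now bears the former H7 beside its own hydrogen, and methylenecyclopropane, whose C7 is now a methylene end with two hydrogens.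

Measured from the minimum at the reactant end of the path, the two barriers share one level, B3LYP-D3(BJ)/def2-SVP, which also gave geometries and harmonic frequencies; the gas counts as ideal, 1 atm, 298.15 K; in this class one molecule passes through the saddle point. A Gibbs free energy of activation adds to the electronic barrier the changes in zero-point energy, thermal enthalpy and, times minus the temperature, entropy. For this step the calculation gives 89.8 kcal/mol in electronic energy and 86.6 kcal/mol in free energy: its correction is -3.2 kcal/mol. The class is counted over 270 steps: their median correction is -3.1 kcal/mol, and four in five of them fall between -6.1 kcal/mol and -2.0 kcal/mol; the step told here lies inside that range. For a further step of the class: its electronic barrier less 3.1 kcal/mol, margin 3.0 kcal/mol: enough in at least four of five counted steps. Here: 89.8 kcal/mol less 3.1 kcal/mol leaves 86.7 kcal/mol, against 86.6 kcal/mol computed: 0.1 kcal/mol apart, inside the margin.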